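`CC(=O)[N-:9]/[N+:6](C)=[N:2]/C(F)F.Cl[C:1]#[CH:3]>>CC(=O)[N:9]1[N:6](C)[N:2](C(F)F)[C:1](Cl)=[CH:3]1`

`CC(=O)[N-:9]/[N+:6](C)=[N:2]/C(F)F.FC(F)[C:1]#[CH:3]>>CC(=O)[N:9]1[N:6](C)[N:2](C(F)F)[C:1](C(F)F)=[CH:3]1`

One class holds both reactions shown: taken from left to right as drawn, either one is a 1,3-dipolar cycloaddition of an azimine to an alkyne.

The single change between the two reactions is the group on C1: the chloro member carries a chlorine atom there, the difluoromethyl member a difluoromethyl group. On the left-hand side of each reaction stand two molecules. One is the azimine common to both members, an open chain of three nitrogen atoms, with N9 joined to N6 and N6 to N2. N9 bears an acetyl group and a formal negative charge, N6 bears a methyl group and a formal positive charge, and N2, joined to N6 by a double bond, bears a difluoromethyl group of its own. The other molecule is a terminal alkyne, with C1 and C3 joined by a triple bond and a hydrogen atom on C3. On the right-hand side of each reaction stands one neutral molecule, containing a ring of five atoms: N9, N6, N2, C1 and C3. Two new bonds close that ring, N2-C1 and N9-C3. N2-N6 drops to a single bond, C1-C3 is a double bond in the ring, and the two formal charges are gone. Neither reaction as drawn loses any link between two atoms. The changed group is attached directly to C1, an atom whose bonds change: on the left to the alkyne carbon, on the right to the ring carbon bonded to N2 and C3.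

The same structures, those optimised at B3LYP-D3(BJ)/def2-SVP, are used at both levels; lower means further towards the negative; at 1.0 kcal/mol or less apart, two reaction energies are too close to call; what is compared throughout is the electronic reaction energy in the gas phase; one definition serves both members: right-hand side less left-hand side, taken between the separate, relaxed molecules of the two sides.

Taken at B3LYP/def2-SVP, the reaction energy is -63.5 kcal/mol in the chloro member's case and -67.0 kcal/mol in the difluoromethyl member's; the difference comes to 3.5 kcal/mol, and the lower value belongs to the difluoromethyl member.

The chloro member's reaction energy at B3LYP-D3(BJ)/def2-SVP amounts to -71.0 kcal/mol, the difluoromethyl member's to -74.9 kcal/mol: a difference of 3.9 kcal/mol, and the difluoromethyl member lies lower.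

Run the difluoromethyl member's reaction forwards and the chloro member's backwards, on paper: the energy of that exchange is the difluoromethyl member's reaction energy less the chloro member's.

The shifts from B3LYP/def2-SVP to B3LYP-D3(BJ)/def2-SVP are -7.5 kcal/mol (the chloro member) and -7.9 kcal/mol (the difluoromethyl member); that takes the difference from -3.5 kcal/mol to -3.9 kcal/mol: a change of 0.4 kcal/mol.

Within the class (570 counted pairs from 377 reactions), a reaction energy shifts by 8.0 kcal/mol in the median, a difference by 0.4 kcal/mol (sizes only); eight in ten differences change by 0.9 kcal/mol at most; for the 460 pairs that can be ranked at B3LYP/def2-SVP, the ranking at B3LYP-D3(BJ)/def2-SVP is the same in 424, reversed in none and too close to call in 36; this pair was itself counted.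

Looking ahead to the next pair of this class, the difference at B3LYP/def2-SVP serves as the estimate at B3LYP-D3(BJ)/def2-SVP, to within 0.9 kcal/mol eight times out of ten; of the 460 ranked pairs the ranking survives in 424; one reaction energy alone shifts by 8.0 kcal/mol in the median, at least double the 0.4 kcal/mol of a difference; the accuracy of either level is not what these counts test.

In this pair the difference changes by 0.4 kcal/mol, within the rule's 0.9 kcal/mol; the difluoromethyl member stays the lower member, at B3LYP/def2-SVP and at B3LYP-D3(BJ)/def2-SVP.

How often such an estimate holds was counted on some computed cases of the class; for further cases it may hold less often.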